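Student: In this step, which of the two new bonds gets going first, and what does the whole event cost?

Tutor: Let us begin with the drawing, and read it slowly: `C/[N+:7]([CH2-:6])=[CH:5]/[C:4](C)=O.COC[N:3]=[CH2:8]>>COC[N:3]1[CH2:6][N:7](C)[C@H:5]([C:4](C)=O)[CH2:8]1`. As drawn, from left to right, this step is a 1,3-dipolar cycloaddition of an azomethine ylide to an imine. Partner A is `[CH2-:6]/[N+:7](C)=[CH:5]\[C:4](C)=O`, which bears C4, C5, C6 and N7, and partner B is `[CH2:8]=[N:3]COC`, which bears N3 and C8. Two bonds have to form, C5-C8 and C6-N3. The product is drawn with a five-membered ring. C8-N3 drops to a single bond, and so does C5-N7. Now look at what sits around the reacting atoms: C5 carries a carbonyl group, N7 a methyl group and N3 a methoxymethyl group, while C6 and C8 are methylene ends. That leaves several open questions. Do the new bonds grow in step? Which partner gives electrons? What does it cost to bend each partner into shape? And how high is the barrier?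

Take the bonds at the saddle point. For what follows, the charges are IAO charges and the bond orders are of Wiberg's kind, in the IAO basis, at B3LYP-D3(BJ)/def2-SVP. The optimised transition state has C5-C8 at 2.50 Å and C6-N3 at 1.99 Å at the transition state. The product has C5-C8 at 1.54 Å at the product end of the path and C6-N3 at 1.46 Å. How far has each bond come? C5-C8 has covered 25% of the way to its product bond order at the transition state, while C6-N3 has covered 41% of the way to its product bond order. That settles your question about the sequence: along the path C6-N3 changes before C5-C8. Where does this point lie between the two ends? On average the two forming bonds stand at 33% of their change in bond order at the transition state, and the transition state is early. Does an intermediate stand between the two bond formations? The path runs in one stage.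

Next, the flow of electrons. Compare the two frontier gaps: the gap from the HOMO of partner A to the LUMO of partner B at B3LYP-D3(BJ)/def2-SVP, 4.6 eV, is smaller than the gap from the HOMO of partner B to the LUMO of partner A at B3LYP-D3(BJ)/def2-SVP, 5.7 eV. At the saddle point itself, partner A has given up 0.05 e of charge at the transition state, and partner B has taken up 0.05 e of charge at the transition state.

Now for the energies. Unless the sentence names something else, read every energy as free energy (harmonic, 1 M) at ωB97M-V/def2-TZVP on geometries from B3LYP-D3(BJ)/def2-SVP in the gas phase and every barrier as measured from the complex of the two partners. What does the bending cost each partner? The electronic distortion energy of partner A at B3LYP-D3(BJ)/def2-SVP in the gas phase, 12.6 kcal/mol, is larger than that of partner B, 4.9 kcal/mol. Against that cost stands an electronic interaction energy of -19.7 kcal/mol between the two distorted partners at the transition state at B3LYP-D3(BJ)/def2-SVP in the gas phase. How high is the climb, then? The calculation gives an 11.2 kcal/mol barrier in free energy (harmonic, 1 M) above the complex of the two partners at ωB97M-V/def2-TZVP//B3LYP-D3(BJ)/def2-SVP in the gas phase. And where does the step end? It closes with a -34.0 kcal/mol reaction energy in free energy (harmonic, 1 M) between the minima at the two ends of the path at ωB97M-V/def2-TZVP//B3LYP-D3(BJ)/def2-SVP in the gas phase.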